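The forecaster saw the drawn structures, the bonds that change and the method to be used. It saw no number of the calculation, so everything it said had to come from the drawings alone.

The reaction as drawn is `O=c1o[cH:4][cH:7][cH:2][cH:9]1.C/[CH:8]=[CH:6]/C(F)(F)F>>C[C@H:8]1[C@H:9]2C(=O)O[C@H:4]([CH:7]=[CH:2]2)[C@@H:6]1C(F)(F)F`.

As drawn, from left to right, this step is a Diels-Alder reaction of a 2-pyrone with an alkene.

Partner A is `O=c1[cH:9][cH:2][cH:7][cH:4]o1`, which bears C2, C4, C7 and C9, and partner B is `C/[CH:8]=[CH:6]/C(F)(F)F`, which bears C6 and C8.

What can be read off the drawing? Partner A is a ring of six atoms, five carbons and one oxygen. C4 is bonded to the ring oxygen and C9 to the carbonyl carbon, with C7 and C2 lying between them. Partner B carries the trifluoromethyl group on C6 and the methyl group on C8. Two bonds form, C9-C8 and C4-C6. C8-C6 drops to a single bond, C7-C4 and C9-C2 drop to single bonds, and C2-C7 rises to a double bond. The product keeps the carbonyl carbon and the ring oxygen as a bridge between C9 and C4.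

How hard should this step be? The forecaster reasoned that the lactone carbonyl drains electron density from the ring, so the ring should be only a weak nucleophile. It reasoned that the trifluoromethyl group should lower the orbitals of the alkene and that the methyl group should push back. The forecaster judged that neither partner was strongly activated and that both new bonds would form at substituted carbons. The forecaster expected the loss of translational and rotational entropy to add further to the free-energy barrier. It concluded that the step would be demanding.

Should the two new bonds look alike at the transition state? The forecaster reasoned that the bond to C6 would trail, because the trifluoromethyl group there should obstruct the approach and draw electron density away from that carbon. The forecaster expected C9-C8 to meet less resistance at the methyl-bearing carbon and to be the shorter bond at the transition state. The forecaster pictured a transition state midway along the path, with the ring only partly reorganised.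

Now the calculation, and first its energies. Unless something else is named, an energy here is a free energy (harmonic, 1 M) at ωB97M-V/def2-TZVP on geometries from B3LYP-D3(BJ)/def2-SVP in the gas phase and a barrier is counted from the complex of the two partners. Which pairing of frontier orbitals lies closer? The gap from the HOMO of partner B to the LUMO of partner A at B3LYP-D3(BJ)/def2-SVP, 5.9 eV, is smaller than the gap from the HOMO of partner A to the LUMO of partner B at B3LYP-D3(BJ)/def2-SVP, 6.2 eV.

What does it cost to bring the two molecules into the shape they have at the saddle point? The electronic distortion energy of partner B at B3LYP-D3(BJ)/def2-SVP in the gas phase, 15.0 kcal/mol, is smaller than that of partner A, 22.0 kcal/mol. The 22.0 kcal/mol of electronic energy to distort partner A, the 15.0 kcal/mol of electronic energy to distort partner B and the electronic interaction energy of -22.5 kcal/mol between them add up to the barrier of 14.5 kcal/mol in electronic energy above the separated molecules at B3LYP-D3(BJ)/def2-SVP in the gas phase.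

How high is the climb from the complex? The calculation gives a 30.6 kcal/mol barrier in free energy (harmonic, 1 M) above the complex of the two partners at ωB97M-V/def2-TZVP//B3LYP-D3(BJ)/def2-SVP in the gas phase. The blind forecast of 33.0 kcal/mol for the barrier in free energy (harmonic, 1 M) above the complex of the two partners at ωB97M-V/def2-TZVP//B3LYP-D3(BJ)/def2-SVP in the gas phase proved 2.4 kcal/mol too high.

Where does the step end? Across the whole path the calculation arrives at a -16.1 kcal/mol reaction energy in free energy (harmonic, 1 M) between the minima at the two ends of the path at ωB97M-V/def2-TZVP//B3LYP-D3(BJ)/def2-SVP in the gas phase.

What does the saddle point look like? The path runs in one stage, and the optimised structure has a single imaginary frequency of 472i cm-1. The bond to the methyl-bearing carbon is the longer of the two new bonds, with C9-C8 at 2.28 Å at the transition state. The forecast of 2.15 Å for C9-C8 proved 0.13 Å too short, which counts as a hit.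

The bond to the carbon with the trifluoromethyl group stands at C4-C6 at 2.13 Å. The forecast of 2.35 Å for C4-C6 proved 0.22 Å too long. The forecast that C9-C8 would be the shorter bond, with C4-C6 trailing, does not hold.

How do the two bonds share the motion across the saddle? C9-C8 makes up 46% of the stretching of the two forming bonds in the imaginary mode, and C4-C6 makes up 54% of the stretching of the two forming bonds in the imaginary mode.

How far has the bonding moved by this point? For this question, by bond order is meant the Wiberg bond order in the IAO basis, by charge the IAO charge, at B3LYP-D3(BJ)/def2-SVP. The new bonds appear as C9-C8 with a bond order of 0.35 at the transition state and C4-C6 with a bond order of 0.41. In the ring of partner A the computed structure has C2-C7 with a bond order of 1.49, C9-C2 with a bond order of 1.37 and C7-C4 with a bond order of 1.32. The alkene of partner B has C8-C6 with a bond order of 1.42.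

Where, then, does the saddle point lie along the path? C9-C8 has covered 37% of the way to its product bond order, and C4-C6 has covered 43% of the way to its product bond order. The two forming bonds have made 40% of their change in bond order on average. The blind forecast that the transition state would be central does not hold: the saddle point is early.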